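The question is how high the barrier of the step `N#CC[C:3](CC#N)([C:8](=[O:4])[O-:2])[N+:1](=O)[O-]>>N#CC[C:3](CC#N)=[N+:1]([O-])[O-].[C:8](=[O:4])=[O:2]` lies and what its transition state looks like.

On seeing these structures, the forecaster reasoned that the electron pair left on C3 would be taken up by the nitro group. The step drawn here, read from left to right, is a loss of carbon dioxide from a nitroacetate anion.

The drawing can be read atom by atom. In the reactant C3 has four substituents: the nitrogen N1 of the nitro group, two cyanomethyl groups and the carboxylate carbon C8, which holds O4 and O2. The negative charge of the carboxylate is drawn on O2, and N1 bears a positive formal charge beside its own negatively charged oxygen. C8-C3 is the one bond drawn as breaking. On the product side C8 stands with both oxygens as carbon dioxide, O2-C8 rises to a double bond, and C3-N1 rises to a double bond as well, while the double bond from N1 to oxygen drops to a single bond. C3 then has three neighbours, and N1 keeps its positive charge between two negatively charged oxygens.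

The forecaster pictured the event as the stretching of one bond coupled to the flattening of C3. The forecaster reasoned that the nitro group would be an excellent acceptor of the developing carbanion character. It reasoned that the two cyanomethyl groups should pull electron density inductively, and that the charge on C3 would be well dispersed before the product anion was complete. The forecaster argued that the delocalized product anion and a polar continuum should both ease the spreading of charge, but was mistaken about the continuum, since a polar medium favours a compact charge over a dispersed one. The forecaster also reasoned that neutral carbon dioxide would be an unreactive leaving fragment that should add nothing to the forward barrier. The forecaster concluded that the step should be a comfortable process. At the saddle point the forecaster expected a stretched C8-C3 bond, with the carboxylate starting to linearize and the nitro group partly in its product geometry. Since bond cleavage and charge transfer should both be unfinished there, the forecaster concluded that the transition state would be central.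

Now the calculation, beginning with the breaking bond. The optimised structures start from C8-C3 measuring 1.61 Å at the reactant end of the path and reach C8-C3 measuring 2.25 Å at the transition state. The forecast of 2.10 Å for C8-C3 came out 0.15 Å too short, which counts as a hit. The saddle point itself has a single imaginary frequency of 327i cm-1.

How far have the bonds come at that point? The bond orders are of Wiberg's kind, in the IAO basis and the charges are IAO charges, at B3LYP-D3(BJ)/ma-def2-SVP (with p functions on hydrogen). The breaking bond is left with C8-C3 with a bond order of 0.25 at the transition state, and C8-C3 stands at 70% of its change in bond order. On the carbon dioxide side the saddle point has O2-C8 with a bond order of 1.79 and C8-O4 with a bond order of 1.79, and on the nitrogen side C3-N1 with a bond order of 1.19. Along the path the bonds change in one stage. The blind forecast that the transition state would be central does not hold: the saddle point is late.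

The two ends of the breaking bond can also be read by their charges. One end has C8 with a charge of 0.51 e at the reactant end of the path and C8 with a charge of 0.62 e at the transition state. The other end has C3 with a charge of 0.03 e at the reactant end of the path and C3 with a charge of -0.07 e at the transition state.

The energy comes next. Unless something else is named, barriers are counted from the minimum at the reactant end of the path and given in electronic energy, in a conductor-like polarizable continuum model of water, at ωB97M-V/def2-TZVP//B3LYP-D3(BJ)/ma-def2-SVP (with p functions on hydrogen); the geometries were optimised in that medium too. Take the medium of the geometry to begin with. Going from the gas phase to a conductor-like polarizable continuum model of water at B3LYP-D3(BJ)/ma-def2-SVP (with p functions on hydrogen), both on the geometries optimised in a conductor-like polarizable continuum model of water, in electronic energy, raises the barrier, counted from the reactant at its lowest located minimum, by 5.4 kcal/mol. The same comparison can be made for two further continua. Going from the gas phase to a conductor-like polarizable continuum model of dichloromethane at B3LYP-D3(BJ)/ma-def2-SVP (with p functions on hydrogen), both on the geometries optimised in a conductor-like polarizable continuum model of water, in electronic energy, raises the barrier, counted from the reactant at its lowest located minimum, by 4.8 kcal/mol. Going from the gas phase to a conductor-like polarizable continuum model of acetonitrile at B3LYP-D3(BJ)/ma-def2-SVP (with p functions on hydrogen), both on the geometries optimised in a conductor-like polarizable continuum model of water, in electronic energy, raises the barrier, counted from the reactant at its lowest located minimum, by 5.3 kcal/mol. At this level, the forecaster's expectation that a polar continuum would help does not hold.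

For the step as a whole, the calculation has a reaction energy that comes to 4.1 kcal/mol between the minima at the two ends of the path, in electronic energy at ωB97M-V/def2-TZVP//B3LYP-D3(BJ)/ma-def2-SVP (with p functions on hydrogen) in a conductor-like polarizable continuum model of water.

That leaves the height of the barrier across the functionals. In the calculation, the barrier in electronic energy above the minimum at the reactant end of the path in a conductor-like polarizable continuum model of water, always with the saddle point and the minima on both sides as optimised at B3LYP-D3(BJ)/ma-def2-SVP (with p functions on hydrogen), comes to 9.1 kcal/mol at B3LYP-D3(BJ)/ma-def2-SVP (with p functions on hydrogen), 11.5 kcal/mol at M06-2X/def2-TZVP, 10.2 kcal/mol at PBE0-D3(BJ)/def2-TZVP, 11.5 kcal/mol at ωB97X-D/def2-TZVP and 12.9 kcal/mol at ωB97M-V/def2-TZVP. The blind forecast of 17.0 kcal/mol for the barrier in electronic energy above the minimum at the reactant end of the path at ωB97M-V/def2-TZVP//B3LYP-D3(BJ)/ma-def2-SVP (with p functions on hydrogen) in a conductor-like polarizable continuum model of water came out 4.1 kcal/mol too high.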